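Which groups sit on or next to the reacting atoms? The drawn reaction carries them all: `N#CC[N:2]=[N+:7]=[N-:5].C[C:6]#[C:1]C#N>>C[c:6]1[n:2](CC#N)[n:7][n:5][c:1]1C#N`.

As drawn, from left to right, this step is a 1,3-dipolar cycloaddition of an azide to an alkyne.

What stands at the reacting atoms of the azide? The azide `N#CC[N:2]=[N+:7]=[N-:5]` has a chain of three nitrogen atoms, N2, N7 and N5. N2, at one end of the chain, bears a methylene group, and that methylene carbon bears a cyano group. The group on N2 is therefore a cyanomethyl group. N7 stands in the middle of the chain and carries a formal positive charge. N5, at the other end, is bonded to N7 alone and carries a formal negative charge.

What stands at the reacting atoms of the alkyne? The alkyne `C[C:6]#[C:1]C#N` has its triple bond between C6 and C1. C6 bears a methyl group and C1 bears a cyano group, so each end of the triple bond has one substituent, and the two substituents differ.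

Which atom meets which? N2-C6 forms, joining the nitrogen with the cyanomethyl group to the carbon with the methyl group. N5-C1 forms, joining the unsubstituted nitrogen end to the carbon with the cyano group.

Which of the existing bonds change? N2-N7 and N7-N5 are drawn double in the azide, and C6-C1 is drawn triple in the alkyne. All three remain in place, and the order of each goes down. No bond breaks.

What shape do the reacting atoms take at the saddle point? There, N2, N7, N5, C1 and C6 form a ring of five atoms.

What is new in the product? The product `Cc1c(C#N)nnn1CC#N` is drawn with a five-membered ring of three nitrogen atoms and two carbon atoms, and with no formal charges.

Both barriers count from the separated molecules, at B3LYP-D3(BJ)/def2-SVP, with geometries and harmonic frequencies of that level, as ideal gases at 298.15 K and 1 atm each; in this class two molecules meet at the saddle point.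

A Gibbs free energy of activation adds to the electronic barrier the changes in zero-point energy, thermal enthalpy and, times minus the temperature, entropy.

A correction of +12.2 kcal/mol leads from 15.6 kcal/mol in electronic energy to 27.8 kcal/mol in free energy.

Two molecules become one unit at the saddle point, so free motion turns into vibration: the entropy term alone comes to +11.8 kcal/mol.

132 reactions counted for the class: a median correction of +12.4 kcal/mol, four in five between +11.5 kcal/mol and +14.1 kcal/mol; here it lies inside that range.

For a further reaction of the class: its electronic barrier plus 12.4 kcal/mol, margin 1.7 kcal/mol: enough in at least four of five counted reactions.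

Here: 28.0 kcal/mol by the sum, 27.8 kcal/mol by the calculation: 0.2 kcal/mol apart, inside the margin.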